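What barrier and what transition state does the step `CC[n:8]1[n:9][c:2](C(OC)OC)[o:5][c:4]1=O>>CC[N-:8][N+:9]#[C:2]C(OC)OC.O=[C:4]=[O:5]` have?

The forecaster reasoned from the structures alone that stretching C2-O5 would be the cheaper move. It pictured positive character at C2 stabilised by the lone pair on N9. It reasoned that electron density would move onto O5 and that this oxygen would stay tied to N8 through C4 for a while. The reverse order was expected to be far less acceptable, since breaking N8-C4 first would leave an anion on N8 and a positive carbon at C4. The forecaster concluded that C2-O5 should be well stretched at the saddle point and that N8-C4 should lag, elongated but still partly bonded. On the energy, the forecaster judged both breaking bonds to be strong single bonds. It reasoned that the only gain would be carbon dioxide and a reactive dipole, so that the step should cost energy on balance. The forecaster argued that the C2-N9 triple bond and the C4-O5 double bond would be only partly formed at the saddle point, with the second ring bond midway. It concluded that the transition state would be central.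

As drawn, from left to right, this step is a loss of carbon dioxide from a 1,3,4-oxadiazol-2(3H)-one to a nitrile imine. The reactant `CC[n:8]1[n:9][c:2](C(OC)OC)[o:5][c:4]1=O` has a five-membered ring. An ethyl group stands on N8 and a dimethoxymethyl group on C2. C2-O5 and N8-C4 are the ring bonds that break, and the products are the nitrile imine `CC[N-][N+]#CC(OC)OC` and carbon dioxide `O=C=O`. In the calculation, the path runs in one stage.

Now the energies. Energies are given in electronic energy at ωB97M-V/def2-TZVP//B3LYP-D3(BJ)/def2-SVP in the gas phase, unless something else is named, and a barrier is counted from the reactant at its lowest located minimum. The step as drawn comes with a reaction energy in electronic energy between the separate, relaxed molecules of the two sides at ωB97M-V/def2-TZVP//B3LYP-D3(BJ)/def2-SVP in the gas phase that comes to 49.6 kcal/mol. On the geometries optimised at B3LYP-D3(BJ)/def2-SVP, the saddle point's and those of the minima on both sides, the barrier in electronic energy above the reactant at its lowest located minimum in the gas phase comes to 55.9 kcal/mol at B3LYP-D3(BJ)/def2-SVP, 61.3 kcal/mol at M06-2X/def2-TZVP, 60.3 kcal/mol at PBE0-D3(BJ)/def2-TZVP, 60.7 kcal/mol at ωB97X-D/def2-TZVP and 61.6 kcal/mol at ωB97M-V/def2-TZVP. The blind forecast of 40.0 kcal/mol for the barrier in electronic energy above the reactant at its lowest located minimum at ωB97M-V/def2-TZVP//B3LYP-D3(BJ)/def2-SVP in the gas phase lies 21.6 kcal/mol under the calculated value. As for a continuum around the molecule, going from the gas phase to a conductor-like polarizable continuum model of acetonitrile at B3LYP-D3(BJ)/def2-SVP, in electronic energy, lowers the barrier, counted from the reactant at its lowest located minimum, by 2.3 kcal/mol. For the second solvent, going from the gas phase to a conductor-like polarizable continuum model of toluene at B3LYP-D3(BJ)/def2-SVP, in electronic energy, lowers the barrier, counted from the reactant at its lowest located minimum, by 1.2 kcal/mol.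

Next comes the geometry of the saddle point, which has a single imaginary frequency of 274i cm-1. For the ring bond to oxygen, the optimised structures have a C2-O5 distance of 1.36 Å at the reactant end of the path and a C2-O5 distance of 2.41 Å at the transition state. The forecast of 2.05 Å for C2-O5 is 0.36 Å shorter than the calculated value. The ring bond between nitrogen and carbon has an N8-C4 distance of 1.37 Å at the reactant end of the path and an N8-C4 distance of 1.68 Å at the transition state. The forecast of 1.75 Å for N8-C4 is 0.07 Å longer than the calculated value and counts as a hit. In the motion across the saddle point, of the stretching of the two breaking bonds in the imaginary mode, C2-O5 makes up 72%.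

How far have the bonds come? The bond orders are of Wiberg's kind, in the IAO basis and the charges are IAO charges, at B3LYP-D3(BJ)/def2-SVP. The bond order of C2-O5 at the transition state, 0.14, is smaller than that of N8-C4, 0.60. Around these two bonds, the structure has a bond order of 2.20 for C2-N9 at the transition state, a bond order of 1.58 for C4-O5 and a bond order of 1.33 for N9-N8. The charges on the two atoms of the first ring bond are also worth a look: the calculation has O5 with a charge of -0.30 e at the reactant end of the path and O5 with a charge of -0.51 e at the transition state, then C2 with a charge of 0.28 e at the reactant end of the path and C2 with a charge of 0.16 e at the transition state. In terms of progress, C2-O5 stands at 87% of its change in bond order, while N8-C4 stands at 48% of its change in bond order. Along the path N8-C4 lags behind C2-O5, and the step has a synchronicity of 0.71 at the transition state. On average the two breaking bonds stand at 67% of their change in bond order at the transition state. On the position of the saddle point along the path, the blind forecast that the transition state would be central does not hold: the saddle point is late.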